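On seeing `CC(=O)[CH:8]=[N+:4]=[N-:2].Fc1c(F)c(F)c(C[C:9]#[CH:3])c(F)c1F>>CC(=O)[C@H:8]1[N:4]=[N:2][C:9](Cc2c(F)c(F)c(F)c(F)c2F)=[CH:3]1`, the forecaster pictured the diazo group adding across the alkyne to close a five-membered ring. As drawn, from left to right, this step is a 1,3-dipolar cycloaddition of a diazo compound to an alkyne. Partner A is `CC(=O)[CH:8]=[N+:4]=[N-:2]`, which bears N2, N4 and C8, and partner B is `[CH:3]#[C:9]Cc1c(F)c(F)c(F)c(F)c1F`, which bears C3 and C9. In the drawn structures N4 is the inner nitrogen of the diazo group and carries the formal positive charge, while the terminal N2 carries the formal negative charge. C8 is bonded to N4 and bears the acetyl group and one hydrogen. C3 is the terminal alkyne carbon with its hydrogen, and C9 bears the methylene that leads to the pentafluorophenyl ring. Two bonds form, C8-C3 and N2-C9. As drawn, C8-N4 drops to a single bond and C3-C9 goes from a triple to a double bond. The product ring holds C8, N4, N2, C9 and C3, five atoms in all, and no formal charge remains on it.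

The forecaster reasoned that the acetyl group would pull density from C8. It judged the alkyne an ordinary terminal one. It thought the pentafluorobenzyl group would withdraw only weakly through the methylene. The forecaster concluded that neither partner was strongly activated, and it guessed its barrier above the complex from that. For the lengths the forecaster argued from orbital size. C8 was thought to carry the largest coefficient in the highest occupied orbital of the dipole, and C3 was thought to carry the largest coefficient in the lowest empty orbital of the alkyne. The forecaster concluded that C8-C3 should be noticeably shorter than N2-C9 at the transition state. The forecaster reasoned that the step should release much energy, with two new sigma bonds in the ring. It inferred that the transition state should be early, with both new bonds still long and the alkyne only slightly bent.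

Turning to the calculation, the level is M06-2X/def2-TZVP//B3LYP-D3(BJ)/def2-SVP in the gas phase, the energies are given in electronic energy and a barrier is counted from the complex of the two partners, unless something else is named. The path has a single stage. Between its two ends the calculation has a -40.0 kcal/mol reaction energy at M06-2X/def2-TZVP//B3LYP-D3(BJ)/def2-SVP in the gas phase, in electronic energy, between the minima at the two ends of the path. Partner A has the HOMO of partner A at -6.9 eV at B3LYP-D3(BJ)/def2-SVP and the LUMO of partner A at -2.2 eV at B3LYP-D3(BJ)/def2-SVP. Partner B has the HOMO of partner B at -7.3 eV at B3LYP-D3(BJ)/def2-SVP and the LUMO of partner B at -1.1 eV at B3LYP-D3(BJ)/def2-SVP. With the orbitals set side by side, the gap from the HOMO of partner A to the LUMO of partner B at B3LYP-D3(BJ)/def2-SVP, 5.7 eV, is larger than the gap from the HOMO of partner B to the LUMO of partner A at B3LYP-D3(BJ)/def2-SVP, 5.1 eV. How high does the saddle point stand? With the saddle point and the minima on both sides kept as optimised at B3LYP-D3(BJ)/def2-SVP, the barrier in electronic energy above the complex of the two partners in the gas phase comes to 21.9 kcal/mol at B3LYP-D3(BJ)/def2-SVP, 20.5 kcal/mol at PBE0-D3(BJ)/def2-TZVP, 23.1 kcal/mol at ωB97M-V/def2-TZVP, 24.0 kcal/mol at ωB97X-D/6-311+G(d,p) and 24.7 kcal/mol at M06-2X/def2-TZVP. The blind forecast of 18.0 kcal/mol for the barrier in electronic energy above the complex of the two partners at M06-2X/def2-TZVP//B3LYP-D3(BJ)/def2-SVP in the gas phase lies 6.7 kcal/mol under the calculated value.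

The saddle point has the reacting atoms in a ring of five atoms, and the carbonyl group on C8 is s-trans, with its oxygen on the side of its bond to C8 away from the double bond C8-N4. The optimised structure has C8-C3 measuring 2.19 Å at the transition state. The forecast of 2.25 Å for C8-C3 is 0.06 Å longer than the calculated value and counts as a hit. The other new bond of the ring has N2-C9 measuring 2.29 Å. For the nitrogen end of the ring, the forecast of 2.55 Å for N2-C9 is 0.26 Å longer than the calculated value. The finished ring carries C8-C3 measuring 1.49 Å at the product end of the path and N2-C9 measuring 1.43 Å.

By bond order is meant the Wiberg bond order in the IAO basis, by charge the IAO charge, at B3LYP-D3(BJ)/def2-SVP. The saddle point shows a C8-C3 bond order of 0.32 at the transition state and an N2-C9 bond order of 0.27. The bonds that the partners bring in show a C8-N4 bond order of 1.26, a C3-C9 bond order of 2.53 and an N4-N2 bond order of 2.28. The diazo carbon goes from -0.27 e on C8 at the reactant end of the path to -0.16 e on C8 at the transition state. The terminal alkyne carbon goes from -0.21 e on C3 at the reactant end of the path to -0.22 e on C3 at the transition state. How far have the new bonds come? C8-C3 stands at 32% of its change in bond order, and N2-C9 stands at 25% of its change in bond order. On average the two forming bonds stand at 28% of their change in bond order. The blind forecast that the transition state would be early holds: this is an early transition state.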